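`c1cncc([C@H:7]2[N:8]=[CH:6][CH2:2]2)c1`

The bonds to be made and broken between the labelled atoms C2, C6, N8 and C7 can be read from the reaction as drawn: `c1cncc([C@H:7]2[N:8]=[CH:6][CH2:2]2)c1>>c1cncc(/[CH:7]=[N:8]\[CH:6]=[CH2:2])c1`. The step drawn here, read from left to right, is a four-electron ring opening of a 1-azetine.

The reactant, `[CH:6]1=[N:8][C@H:7](c2cccnc2)[CH2:2]1`, holds a ring of four atoms, linked in the order C7, N8, C6, C2. Three of the ring bonds, N8-C7, C2-C6 and C2-C7, are drawn single, while C6-N8 is drawn double. N8 bears no hydrogen. C7 is the ring carbon with a substituent: it bears one hydrogen and a pyridine ring, attached through a ring carbon that is separated from the ring nitrogen by one further ring carbon. C7 is also the one stereocentre of the reactant, drawn with a single configuration. C6 bears one hydrogen and C2 bears two hydrogens, and neither carries any other group.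

Between this reactant and the product, `[CH2:2]=[CH:6]/[N:8]=[CH:7]\c1cccnc1`, all four ring bonds change. C2-C7 breaks, and no bond forms between atoms that are apart in the reactant. C2-C6 rises to a double bond, N8-C7 rises to a double bond, and C6-N8 drops to a single bond. The ring is gone, and an open chain runs from C7 through N8 and C6 to C2, which is now a terminal methylene end. The product has no stereocentre at C7, and its new N8-C7 double bond is drawn with the pyridine ring and C6 on the same side.

Both barriers are electronic energies in the gas phase, counted from the reactant at its lowest located minimum, on geometries from B3LYP-D3(BJ)/def2-SVP. The barrier of this step: 35.0 kcal/mol at B3LYP-D3(BJ)/def2-SVP; 33.6 kcal/mol at B3LYP-D3(BJ)/def2-TZVP; the move, -1.4 kcal/mol. That move has a median of -1.3 kcal/mol in its class (328 steps computed alike) and runs from -1.7 kcal/mol to -0.7 kcal/mol in eight of ten: this step lies inside that span. Add the class's median to a barrier at B3LYP-D3(BJ)/def2-SVP: in eight of ten or more of these steps the sum lay within 0.6 kcal/mol of the barrier at B3LYP-D3(BJ)/def2-TZVP; on a next step of the class allow for as much. This step's own sum, 33.7 kcal/mol, misses its barrier at B3LYP-D3(BJ)/def2-TZVP by 0.1 kcal/mol: within the allowance.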